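I start with what the forecaster could see. It saw the structures, the bonds that change, the level and the medium. It saw no number of the calculation. I take the same seat and read the step as drawn: `CS[C@]1(C)C[C@@H:7]2[CH:6]=[N:3][C@H:4]1[N:5]=[N:8]2>>CS[C@]1(C)C[CH:7]=[CH:6][N:3]=[CH:4]1.[N:8]#[N:5]`.

The step drawn here, read from left to right, is a retro-Diels-Alder loss of dinitrogen from the bicyclic adduct of an azine and an alkene.

Now I read the reactant. It is a bicycle with two bridgehead carbons, C4 and C7. Three bridges of two atoms join them. One bridge is C6 and N3, double bonded to each other. One bridge is N5 and N8, also double bonded to each other. The third bridge is a methylene and a quaternary carbon. The methylene is bonded to C7, and the quaternary carbon is bonded to C4. That quaternary carbon bears a methyl group and a methylthio group.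

Which bonds change? C7-N8 breaks. N5-C4 breaks. N8-N5 rises to the triple bond of dinitrogen. C7-C6 rises to a double bond, C4-N3 rises to a double bond, and N3-C6 drops to a single bond. What remains is a six-membered ring with one nitrogen in it.

The forecaster reasoned that the loss of dinitrogen and the new conjugated ring should make the step strongly exothermic. It argued that this payoff should keep the barrier in check. The forecaster thought the two breaking bonds would differ. It reasoned that the lone pair on N3 could feed into C4 as N5-C4 stretched, which is probably mistaken, since that lone pair lies in the plane of the imine and is poorly aligned with the breaking bond. On that premise, it thought that C7 should get less electronic help. The forecaster expected N5-C4 to be stretched considerably at the transition state, and it expected C7-N8 to be stretched less. It pictured the new double bonds as partly formed at that point. The forecaster concluded that the transition state should stand in the central region of the path.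

I leave the forecast there and turn to the calculation. I need energies now. What follows is electronic energy at ωB97M-V/def2-TZVP on geometries from B3LYP-D3(BJ)/def2-SVP in the gas phase wherever nothing else is named, with each barrier counted from the reactant at its lowest located minimum. For the whole step I note a reaction energy in electronic energy between the separate, relaxed molecules of the two sides at ωB97M-V/def2-TZVP//B3LYP-D3(BJ)/def2-SVP in the gas phase that comes to -36.2 kcal/mol.

How high is the climb? The calculation gives a 10.1 kcal/mol barrier in electronic energy above the reactant at its lowest located minimum at ωB97M-V/def2-TZVP//B3LYP-D3(BJ)/def2-SVP in the gas phase. The blind forecast of 22.0 kcal/mol for the barrier in electronic energy above the reactant at its lowest located minimum at ωB97M-V/def2-TZVP//B3LYP-D3(BJ)/def2-SVP in the gas phase came out 11.9 kcal/mol too high.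

Now the geometry, bond by bond. I start with C7-N8. The optimised structures have C7-N8 measuring 1.52 Å at the reactant end of the path and C7-N8 measuring 1.82 Å at the transition state. The forecast of 1.85 Å for C7-N8 came out 0.03 Å too long, which counts as a hit.

I go on to the bond at C4. Here the geometry shows N5-C4 measuring 1.51 Å at the reactant end of the path and N5-C4 measuring 1.79 Å at the transition state. The forecast of 2.05 Å for N5-C4 came out 0.26 Å too long.

Then the motion itself. The optimised saddle structure has a single imaginary frequency of 504i cm-1. C7-N8 makes up 55% of the stretching of the two breaking bonds in the imaginary mode, and N5-C4 makes up 45% of the stretching of the two breaking bonds in the imaginary mode. Along the path C7-N8 and N5-C4 change together, and the path has a single stage.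

One question remains: where on the path does the saddle point stand? I turn to bond orders for that. Charges are IAO charges and bond orders are Wiberg bond orders in the IAO basis, at B3LYP-D3(BJ)/def2-SVP. The bond order of C7-N8 at the transition state, 0.59, and that of N5-C4, 0.60, are about the same. Among the other bonds I find a bond order of 1.23 for C7-C6 at the transition state and a bond order of 1.25 for C4-N3. The departing nitrogens carry a bond order of 2.31 for N8-N5, and the ring has a bond order of 1.59 for N3-C6. C7-N8 has made 37% of its change in bond order, and N5-C4 has made 35% of its change in bond order. On average the two breaking bonds stand at 36% of their change in bond order. The blind forecast that the transition state would be central does not hold: the saddle point is early.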